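The (trimethylsilyl)methyl member is drawn as `C[Si](C)(C)C[C:4](=[CH2:3])[CH2:6][S:5][C:9]#[N:7]>>C[Si](C)(C)C[C:4]([CH2:3][N:7]=[C:9]=[S:5])=[CH2:6]`, and the (methoxycarbonyl)methyl member as `COC(=O)C[C:4](=[CH2:3])[CH2:6][S:5][C:9]#[N:7]>>COC(=O)C[C:4]([CH2:3][N:7]=[C:9]=[S:5])=[CH2:6]`.

The two reactions shown share their class: either one, taken from left to right as drawn, is a [3,3]-sigmatropic rearrangement of an allylic cyanate or thiocyanate to an isocyanate or isothiocyanate.

Both reactions share one reacting frame. On the left-hand side stands an allylic thiocyanate: the methylene carbon C3 is double-bonded to C4, C4 is bonded to the methylene carbon C6, C6 is bonded to the sulfur atom S5, and S5 is bonded to the cyano group, in which C9 is triple-bonded to N7. On the right-hand side stands an allylic isothiocyanate, with the chain N7, C9, S5 attached to C3 through N7. The right-hand side has a new bond, N7-C3, which the left-hand side lacks. The bond S5-C6 is gone. C4-C3 drops to a single bond, and C6-C4 rises to a double bond. C9-S5 rises to a double bond, and the triple bond N7-C9 stands as a double bond on the right-hand side. The one group that is changed is the substituent on C4: a (trimethylsilyl)methyl group in the (trimethylsilyl)methyl member and a (methoxycarbonyl)methyl group in the (methoxycarbonyl)methyl member. On both sides of each reaction, this group is bonded directly to C4, an atom whose bonds to C3 and C6 change.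

Structures are not part of the comparison: reactants and products are those of B3LYP-D3(BJ)/def2-SVP, and so are the harmonic frequencies; both reaction energies are defined alike: the difference between the reactant and the product, each at its lowest located minimum, with the left-hand side subtracted; reaction energies are ranked with their signs, the more negative being the lower, and not ranked at 1.0 kcal/mol or less apart; the four reaction energies are computed at B3LYP-D3(BJ)/def2-SVP for the gas phase; free energy is meant at 298.15 K, with each molecule as an ideal gas at 1 atm.

In electronic energy, -12.3 kcal/mol is computed as the reaction energy of the (trimethylsilyl)methyl member, -11.7 kcal/mol as that of the (methoxycarbonyl)methyl member; with a difference of 0.6 kcal/mol no lower member is named.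

Taken in free energy, the reaction energy is -11.0 kcal/mol in the (trimethylsilyl)methyl member's case and -9.9 kcal/mol in the (methoxycarbonyl)methyl member's; the difference comes to 1.1 kcal/mol, and the lower value belongs to the (trimethylsilyl)methyl member.

The (methoxycarbonyl)methyl member's reaction energy less the (trimethylsilyl)methyl member's equals the energy of an exchange on paper, in which the (methoxycarbonyl)methyl member's reaction runs forwards and the (trimethylsilyl)methyl member's backwards.

The step from electronic energy to free energy changes the reaction energy of the (trimethylsilyl)methyl member by +1.3 kcal/mol and that of the (methoxycarbonyl)methyl member by +1.8 kcal/mol; the difference between the two changes by 0.5 kcal/mol, from +0.6 kcal/mol to +1.1 kcal/mol.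

Within the class (205 counted pairs from 147 reactions), the median sizes are 0.6 kcal/mol for the shift of a reaction energy and 0.7 kcal/mol for the change of a difference; in eight pairs out of ten the change stays at 1.3 kcal/mol or less; for the 151 pairs that can be ranked in electronic energy, the ranking in free energy is the same in 121, reversed in none and too close to call in 30; the pairs counted for the class include this pair.

For a pair of the class that was not counted, the difference in free energy can be put equal to the one in electronic energy, a rule that is off by 1.3 kcal/mol or less eight times out of ten; of the 151 ranked pairs the ranking survives in 121; for a single reaction energy the median shift, 0.6 kcal/mol, is not above the 0.7 kcal/mol by which a difference changes; whether the harmonic treatment is right in itself, these counts do not say.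

This pair's own difference changes by 0.5 kcal/mol between the two settings, within the rule's 1.3 kcal/mol; no ranking can be given in electronic energy; in free energy the (trimethylsilyl)methyl member is the lower.

How often such an estimate holds was counted on some computed cases of the class; for further cases it may hold less often.

The electronic reaction energies are better taken from ωB97M-V/def2-TZVP, which on the same geometries gives -4.3 kcal/mol for the (trimethylsilyl)methyl member and -4.0 kcal/mol for the (methoxycarbonyl)methyl member.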